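`CO[B:6](OC)[CH2:4][C:9](CC#N)=[O:8]`

Let us start with what is drawn. Boron B6 carries two methoxy groups and is bonded to the methylene carbon C4. C4 is joined to the carbonyl carbon C9, which bears oxygen O8 and, on its other side, a second methylene carrying the cyano group. On the board we have `CO[B:6](OC)[CH2:4][C:9](CC#N)=[O:8]>>CO[B:6](OC)[O:8][C:9](CC#N)=[CH2:4]`.

As drawn, from left to right, this step is a 1,3-shift of boron from carbon to oxygen in an alpha-boryl ketone.

Reading across the arrow, B6-O8 forms and B6-C4 breaks. C4-C9 rises to a double bond and C9-O8 drops to a single bond. So C4 ends as a terminal methylene on C9, and O8 now links C9 to B6. B6 starts with two oxygens and a carbon around it and ends with three oxygens. The cyano group and the two methoxy groups are drawn alike on both sides.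

What does this cost? How high is the saddle point between these two structures? Does that height stay one number once we ask from where it is counted, and with which level of theory? And where does the step end?

Before any energy goes on the board, we fix the convention: barriers are counted from the reactant at its lowest located minimum; unless something else is named they are given in electronic energy, in the gas phase, at ωB97M-V/def2-TZVP//B3LYP-D3(BJ)/def2-SVP. The calculation places the saddle point at a 28.9 kcal/mol barrier in electronic energy above the reactant at its lowest located minimum at ωB97M-V/def2-TZVP//B3LYP-D3(BJ)/def2-SVP in the gas phase.

Now the starting point of the count. A single molecule goes in and a single molecule comes out. The path has a starting point of its own, the minimum at its reactant end. Counted from there, the same saddle point carries a 29.2 kcal/mol barrier in electronic energy above the minimum at the reactant end of the path at ωB97M-V/def2-TZVP//B3LYP-D3(BJ)/def2-SVP in the gas phase.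

Next we keep the geometries in place and change only the level used for the energy. Side by side, the barrier in electronic energy above the reactant at its lowest located minimum in the gas phase, always with the saddle point and the minima on both sides as optimised at B3LYP-D3(BJ)/def2-SVP, comes to 31.5 kcal/mol at B3LYP-D3(BJ)/def2-SVP, 32.4 kcal/mol at B3LYP-D3(BJ)/6-31G(d), 32.7 kcal/mol at ωB97X-D/6-311+G(d,p), 31.2 kcal/mol at ωB97X-D/def2-TZVP and 28.9 kcal/mol at ωB97M-V/def2-TZVP.

We can also take each shift against the level of the geometry, one at a time. Starting with the other basis set on that functional, set against B3LYP-D3(BJ)/def2-SVP, B3LYP-D3(BJ)/6-31G(d)//B3LYP-D3(BJ)/def2-SVP moves the barrier, counted from the reactant at its lowest located minimum, by 0.9 kcal/mol, which counts as about the same, both in electronic energy in the gas phase. Then, for the next pair, set against B3LYP-D3(BJ)/def2-SVP, ωB97X-D/6-311+G(d,p)//B3LYP-D3(BJ)/def2-SVP raises the barrier, counted from the reactant at its lowest located minimum, by 1.2 kcal/mol, both in electronic energy in the gas phase. Finally, set against B3LYP-D3(BJ)/def2-SVP, ωB97X-D/def2-TZVP//B3LYP-D3(BJ)/def2-SVP moves the barrier, counted from the reactant at its lowest located minimum, by 0.3 kcal/mol, which counts as about the same, both in electronic energy in the gas phase.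

That leaves the other end of the path, with boron on O8. The path ends with a reaction energy of -11.6 kcal/mol in electronic energy between the minima at the two ends of the path at ωB97M-V/def2-TZVP//B3LYP-D3(BJ)/def2-SVP in the gas phase. The calculation also has a reaction energy of -11.9 kcal/mol in electronic energy between the minima at the two ends of the path at B3LYP-D3(BJ)/def2-SVP in the gas phase.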